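Let us begin at the reactant end of the path, where every bond still stands as drawn. You have `[H]/[O+:1]=[C-:5]/[CH:2](O)N=C` in front of you. Find C5: it carries a formal negative charge and is doubly bonded, as drawn, to O1, which carries a formal positive charge and a hydrogen. Next to C5 sits C2. What hangs on C2? A hydroxyl group, a nitrogen that is doubly bonded to a methylene end, and the hydrogen H2. Now look at the product, `C=N/[C:2](O)=[CH:5]/[OH:1]`. The former H2 is on C5 there, O1 is a plain hydroxyl oxygen, and the formal charges are gone.

So which bonds must change? C2-H2 breaks. C5-H2 forms. C5-O1 drops to a single bond, and C2-C5 rises to a double bond. H2 moves from one carbon to its direct neighbour, and the reacting atoms C2, C5 and H2 make a ring of three atoms at the transition state.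

That leaves you with questions that the drawing cannot settle. Does the hydrogen travel in a single sweep, or does the path pause somewhere? Where on the path does the transition state lie? How high is the climb? And where does each of the two bonds to H2 stand as the hydrogen crosses?

Two conventions are needed for this. For everything that follows, charges are IAO charges and bond orders are Wiberg bond orders in the IAO basis. Likewise, energies are given in electronic energy at B3LYP-D3(BJ)/def2-SVP in the gas phase, unless something else is named, and a barrier is counted from the minimum at the reactant end of the path.

Take the shape of the path as your starting question: the path runs in one stage. You therefore need only follow H2 across from C2 to C5. Stop in the middle of the crossing and look at the hydrogen between its two carbons: at 50% of the stretch of the path in which the bonds change the electronic energy at B3LYP-D3(BJ)/def2-SVP in the gas phase is 8.4 kcal/mol above the minimum at the reactant end of the path, with C5-H2 at 1.46 Å (bond order 0.32), C2-H2 at 1.27 Å (0.53). Is the top close by? Yes: the transition state comes at 53% of the stretch of the path in which the bonds change. On the same matter, judged by how far the bond changes have come, the transition state is central.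

How do the two bonds to H2 pass through their own changes? For the bond to the old carbon, C2-H2 reaches half of its change at 56% of the stretch of the path in which the bonds change. For the bond to the new carbon, C5-H2 reaches half of its change at 60% of that stretch.

Now the height. The calculation finds a barrier in electronic energy above the minimum at the reactant end of the path at B3LYP-D3(BJ)/def2-SVP in the gas phase that comes to 8.6 kcal/mol. A second treatment on the same geometries yields a barrier in electronic energy above the minimum at the reactant end of the path at ωB97M-V/def2-TZVP//B3LYP-D3(BJ)/def2-SVP in the gas phase that comes to 10.2 kcal/mol.

What remains is the far side of the top. Keep your eye on H2 once more, and on how it stands toward C5 and toward C2 close to the product end: at 93% of the stretch of the path in which the bonds change the electronic energy at B3LYP-D3(BJ)/def2-SVP in the gas phase is 17.1 kcal/mol below the minimum at the reactant end of the path, with C5-H2 at 1.14 Å (bond order 0.86), C2-H2 at 1.75 Å (0.06).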